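Structures first. The reaction as drawn is `C/[C:5](c1ccc(Br)cc1)=[S+:4]\[O-:1].C[C:2]#[C:7]Br>>C[C@:5]1(c2ccc(Br)cc2)[S:4][O:1][C:7](Br)=[C:2]1C`. C5 carries a methyl group and a 4-bromophenyl group, and it is double-bonded to S4, which bears O1. The alkyne has a methyl group on C2 and a bromine on C7. I see two bonds to make: C5-C2 forms and O1-C7 forms. C5-S4 drops to a single bond. C2-C7 drops to a double bond. The drawn product is a five-membered ring of C5, C2, C7, O1 and S4.

The other member starts from `C/[C:5](=[S+:4]\[O-:1])c1c(F)c(F)c(F)c(F)c1F`. Its one change is the group on C5: pentafluorophenyl stands where 4-bromophenyl stood. The alkyne stays the same. I note that the changed group sits directly on a reacting atom, at one end of the new C5-C2 bond.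

What would one expect from these structures? The forecaster reasoned that the 4-bromophenyl ring would share its pi system with the carbon-sulfur double bond. The forecaster reasoned that this conjugation would be partly given up as C5 pyramidalized on the way to the transition state. The forecaster thought that the ortho fluorines would already push the pentafluorophenyl ring out of the plane in the reactant. The forecaster argued that the inductive pull of that ring would make C5 more electrophilic toward C2. The forecaster expected the pentafluorophenyl member to have the lower barrier and guessed a size for the gap.

Unless something else is named, an energy here is an electronic energy at ωB97M-V/def2-TZVP on geometries from B3LYP-D3(BJ)/def2-SVP in the gas phase, and a barrier is counted from the separated molecules. The blind forecast that the pentafluorophenyl member would have the lower barrier does not hold: the barrier in electronic energy above the separated molecules at ωB97M-V/def2-TZVP//B3LYP-D3(BJ)/def2-SVP in the gas phase for the pentafluorophenyl member, 25.9 kcal/mol, is higher than that for the 4-bromophenyl member, 23.4 kcal/mol. Now the size of the gap. The blind forecast of 1.5 kcal/mol for the gap by which the pentafluorophenyl member would lie below the other, both barriers taken in electronic energy above the separated molecules at ωB97M-V/def2-TZVP//B3LYP-D3(BJ)/def2-SVP in the gas phase, came out 4.0 kcal/mol too large. I write the effect of the swap down plainly, from one member to the other: the barrier in electronic energy above the separated molecules at ωB97M-V/def2-TZVP//B3LYP-D3(BJ)/def2-SVP in the gas phase of the 4-bromophenyl member lies 2.5 kcal/mol below that of the pentafluorophenyl member.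

I turn to the two transition states. The group sits on C5, so I ask about C5-C2, then about O1-C7, then about the charges on the reacting atoms. I fix my terms here: by bond order is meant the Wiberg bond order in the IAO basis, by charge the IAO charge, at B3LYP-D3(BJ)/def2-SVP. Side by side, the two members are about the same in the C5-C2 distance, the O1-C7 distance, the charge on C5, the charge on O1, the charge on C2 and the charge on C7, all at the transition state. How far along the path do they stand? The transition state is early in both members.

Where does the step end? I look at the ring `CC1=C(Br)OS[C@]1(C)c1ccc(Br)cc1` and its counterpart `CC1=C(Br)OS[C@@]1(C)c1c(F)c(F)c(F)c(F)c1F`. The reaction energy in electronic energy between the separate, relaxed molecules of the two sides at ωB97M-V/def2-TZVP//B3LYP-D3(BJ)/def2-SVP in the gas phase for the pentafluorophenyl member, -49.4 kcal/mol, is higher than that for the 4-bromophenyl member, -50.8 kcal/mol.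

One more pair of barriers remains. The barrier in electronic energy above the separated molecules at B3LYP-D3(BJ)/def2-SVP in the gas phase for the 4-bromophenyl member, 13.9 kcal/mol, is lower than that for the pentafluorophenyl member, 15.7 kcal/mol.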